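`C[C:3]#[N+:4][CH2-:9].CC(=O)[C:6](C)=[CH2:5]>>CC(=O)[C@@:6]1(C)[C:3](C)=[N:4][CH2:9][CH2:5]1`

`C[C:3]#[N+:4][CH2-:9].C[C:6](C=O)=[CH2:5]>>C[C:3]1=[N:4][CH2:9][CH2:5][C@:6]1(C)C=O`

The two reactions shown share their class: either one, taken from left to right as drawn, is a 1,3-dipolar cycloaddition of a nitrile ylide to an alkene.

Same in both members: the left-hand side pairs the nitrile ylide, a chain of C3 with its methyl group, N4 with a positive formal charge and the methylene end C9 with a negative one, with an alkene whose double bond joins the methylene end C5 to C6, which carries a methyl group. The right-hand side of each is a single molecule, built on a five-membered ring of C3, N4, C9, C5 and C6. Two bonds form, in both members: C3-C6 and C9-C5. C6-C5 drops to a single bond. The triple bond between carbon and nitrogen on the left is a double bond in the ring, and the two formal charges are gone. No pair of atoms ends up unbonded.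

The one change is the carbonyl group on C6: acetyl in the acetyl member, formyl in the formyl member. On both sides it sits directly on an atom whose bonds change: an alkene carbon on the left, a ring carbon bonded to C3 and C5 on the right. What tells the two groups apart stands one atom out from C6, on the carbonyl carbon: a methyl group in the acetyl member, a hydrogen in the formyl member.

Which member has the lower, that is the more negative, reaction energy is said only for differences above 1.0 kcal/mol; the four reaction energies are electronic energies, computed at B3LYP-D3(BJ)/def2-SVP; one definition serves both members: right-hand side less left-hand side, taken between the separate, relaxed molecules of the two sides; the structures of reactants and products were optimised once, in the gas phase, and both media use them. In the gas phase, -68.4 kcal/mol is computed as the reaction energy of the acetyl member, -66.6 kcal/mol as that of the formyl member, so that the acetyl member lies 1.8 kcal/mol lower. In a conductor-like polarizable continuum model of toluene the acetyl member shows a reaction energy of -68.3 kcal/mol, the formyl member one of -66.4 kcal/mol; the acetyl member's reaction energy is the lower of the two, by 1.9 kcal/mol. The difference, the formyl member's reaction energy less the acetyl member's, is itself a reaction energy: that of a formal exchange, the formyl member's reaction run forwards and the acetyl member's run backwards. As the medium changes, the acetyl member's reaction energy shifts by +0.1 kcal/mol, the formyl member's by +0.2 kcal/mol; with its sign, the difference is +1.8 kcal/mol before and +1.9 kcal/mol after the change, 0.1 kcal/mol apart. For 149 pairs from 176 reactions of the class, the median shift of a reaction energy is 0.3 kcal/mol in size, the median change of a difference 0.2 kcal/mol; eight in ten differences change by 0.3 kcal/mol or less; for the 115 pairs that can be ranked in the gas phase, the ranking in the conductor-like model of toluene is the same in 113, reversed in none and too close to call in 2; that count includes this pair. In the case of one more pair from this class, the difference in the gas phase serves as the estimate in the conductor-like model of toluene, to within 0.3 kcal/mol eight times out of ten; of the 115 ranked pairs the ranking survives in 113; the 0.2 kcal/mol of a difference compares with 0.3 kcal/mol for a reaction energy on its own: larger, though not double; agreement between the two settings is counted; the accuracy of the continuum model is a separate matter. In this pair the difference changes by 0.1 kcal/mol, within the rule's 0.3 kcal/mol; the acetyl member stays the lower member, in the gas phase and in the conductor-like model of toluene.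

How often such an estimate holds was counted on some computed cases of the class; for further cases it may hold less often.

The gas-phase reaction energies are better taken from ωB97M-V/def2-TZVP, which on the same geometries gives -75.5 kcal/mol for the acetyl member and -73.8 kcal/mol for the formyl member.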